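In `[H]/N=[C:9]1\CO[CH:2]=[CH:3][NH:6]1>>[H]/N=[C:9]1\CO[CH:2]1/[CH:3]=[N:6]/[H]`, C9-C2 forms. N6-C9 breaks. Steps of two public data sets, computed anew, with the same pattern of forming, breaking and order-changing bonds between the same elements make up its class.

The starting material is a six-membered ring that holds one oxygen and one nitrogen, N6. C2 and C3 carry the ring's one carbon-carbon double bond, and each of them bears one hydrogen. C2 is also bonded to the ring oxygen, and C3 to N6. N6 has one hydrogen and sits between C3 and C9. C9 has no hydrogen: it bears a double bond to a nitrogen outside the ring, and that nitrogen has one hydrogen of its own. The third neighbour of C9 is a methylene carbon, which links it to the ring oxygen. C9 and C2 are not neighbours in the ring: the methylene carbon and the oxygen lie between them on one side, C3 and N6 on the other.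

Nothing joins the molecule and nothing leaves it, and the step is a rearrangement within one structure. N6-C9 breaks, which opens the six-membered ring, and C9-C2 forms across it. C2-C3 drops to a single bond and N6-C3 rises to a double bond. At the saddle point the reacting atoms C9, C2, C3 and N6 form a ring of four atoms.

What is new in the product is a four-membered ring of C9, the methylene carbon, the oxygen and C2, with C3 now a side chain on C2 that ends in N6 and its hydrogen.

On geometries from B3LYP-D3(BJ)/def2-SVP throughout: electronic energies in the gas phase, with barriers from the minimum at the reactant end of the path. Between M06-2X/def2-TZVP and ωB97M-V/def2-TZVP this step's barrier moves by -3.2 kcal/mol: from 94.9 kcal/mol to 91.7 kcal/mol. In its class, 196 steps computed alike, the same change comes to -1.6 kcal/mol in the median and to between -2.2 kcal/mol and 0.0 kcal/mol in eight of ten: this step lies under the lower end of that span. In eight of ten or more of these steps the class's median, added to the barrier at M06-2X/def2-TZVP, gave the barrier at ωB97M-V/def2-TZVP to within 1.6 kcal/mol: on a next step of the class computed alike allow for that much. This step's own sum, 93.3 kcal/mol, misses its barrier at ωB97M-V/def2-TZVP by 1.6 kcal/mol: within the allowance; that allowance is the span's longer side: a step can lie beyond the nearer end of the span and within the allowance; without the median added the miss is 3.2 kcal/mol; this step is itself among the 196 steps counted.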